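The forecaster saw the structures, the two bonds that change, the level and the medium. It saw no number of the calculation.

The step as drawn is `C1c2c(C(N(c3ccc(C4(CC[N:6](CCC[CH2:3][Br:2])C)CC4)cc3)C1)=O)n(-c1ccc(cc1)OC)nc2C(F)(F)F>>c12C(N(c3ccc(cc3)C3(CC3)CC[N+:6]3(CCC[CH2:3]3)C)CCc1c(nn2-c1ccc(cc1)OC)C(F)(F)F)=O.[Br-:2]`.

What happens here is a displacement of bromide by an amine of the same chain, which closes a ring.

The chain on N6 runs through four carbons to C3, which bears Br2. N6 also carries a methyl group and an ethylene spacer to a cyclopropane ring. N6-C3 forms and C3-Br2 breaks. The product contains a five-membered ring with a positively charged nitrogen, and a bromide anion stands beside it.

How high should the barrier be? The forecaster reasoned that a neutral molecule separating charge would find nothing to stabilise those charges except their mutual attraction. The forecaster expected this to raise the barrier. It reasoned that bromide as a good leaving group and the tertiary amine as a good nucleophile would lower the barrier. It thought that the chain should bring N6 close to C3. The forecaster expected the tether to keep N6, C3 and Br2 from lying on a straight line, at some cost in energy. The forecaster concluded with one figure that balanced these effects.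

How long should the two changing bonds be at the transition state? The forecaster expected considerable ionic character, with C3-Br2 strongly stretched from its usual length. It expected the forming N6-C3 bond to be fairly advanced, while it should stay well above its final length.

What height does the calculation give?

Both energies and geometries were computed with a neural network potential, OrbMol v2.

Throughout, the scale is gas-phase free energy (low modes after Grimme, 1 atm and 298 K), from the minimum on the reactant side, unless noted. For this ring closure the calculation yields a barrier of 21.8 kcal/mol. The blind forecast of 23.0 kcal/mol for the barrier lay 1.2 kcal/mol too high. The barrier comes from a single starting conformer.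

What does the step cost overall? The ring closure carries a reaction energy of 5.7 kcal/mol, from one end of the path to the other, where the products lie together as an ion pair.

Now the two bonds. Here, the bond orders are Wiberg's, from GFN2-xTB. The saddle point carries an N6-C3 bond order of 0.31 in the transition structure and a C3-Br2 bond order of 0.56.

How long is the bond between nitrogen and carbon? The optimised geometries give an N6-C3 distance of 1.52 Å at the end of the path and N6-C3 measuring 2.09 Å in the transition structure. The guess of 2.05 Å for N6-C3 turned out 0.04 Å too short.

And the bond to bromine? The computed structures have C3-Br2 measuring 1.97 Å at the reactant end and C3-Br2 measuring 2.49 Å in the transition state. The forecast of 2.55 Å for C3-Br2 ended up 0.06 Å too long. The potential imitates ωB97M-V/def2-TZVPD. The uphill reaction energy belongs to the gas phase. A polar solvent stabilises the ammonium and bromide ions, and there such a ring closure runs downhill.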